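Student: How do I get a first number for the barrier of a fragmentation like this one, before the reaction itself has been put through a calculation?

Tutor: Begin with the bonds. The reactant is `C[NH:3][NH:1][CH2:5][CH2:7]O`, and the whole change is `C[NH:3][NH:1][CH2:5][CH2:7]O>>C/[N:3]=[NH+:1]\[CH2-:5].O[CH3:7]`. Read it atom by atom. H3 starts on N3 and ends on C7, so N3-H3 breaks and C7-H3 forms. C7, the carbon that carries the oxygen, is joined to C5 in the reactant and is free of it in the products, so C7-C5 breaks. One molecule becomes two: `[CH3:7]O`, which holds C7 and H3, and `[CH2-:5]/[NH+:1]=[N:3]\C`, which keeps N3, N1 and C5 and is drawn with a positive charge on N1 and a negative one on C5. The reacting atoms N3, N1, C5, C7 and H3 form a ring of five atoms at the transition state. Which other reactions change the same bonds? We come back to that question once this reaction's own result is in view.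

To talk about energies we need a convention: what follows is electronic energy at ωB97M-V/def2-TZVP on geometries from B3LYP-D3(BJ)/def2-SVP in the gas phase wherever nothing else is named, with each barrier counted from the minimum at the reactant end of the path. How high is the climb for this molecule? For this fragmentation the computed path has a barrier of 78.6 kcal/mol in electronic energy above the minimum at the reactant end of the path at ωB97M-V/def2-TZVP//B3LYP-D3(BJ)/def2-SVP in the gas phase. And where do the two fragments end up? The far end of the path lies at a reaction energy of 23.4 kcal/mol in electronic energy between the minima at the two ends of the path at ωB97M-V/def2-TZVP//B3LYP-D3(BJ)/def2-SVP in the gas phase.

Now back to the relatives. What makes them one class, and how many of them are counted?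

The class is defined by the bonds that form, break and change their bond order (C7-H3 forms, C7-C5 and N3-H3 break, and C5-N1 and N1-N3 change their bond order), by one reactant molecule and by the RGD1 data set, computed anew at B3LYP-D3(BJ)/def2-SVP; nothing else is shared by rule. The numbers of the class are counted over 30 of the reactions of this class from the RGD1 data set that we have computed anew, each with a path of our own that joins its two ends.

The anchor is the middle of that set, a median barrier of the class of 74.1 kcal/mol in electronic energy above the minimum at the reactant end of the path. Toward the bottom of the spread stands a 10th-percentile barrier of the class of 63.9 kcal/mol. What does the card say for our molecule when our molecule is taken out of the count? Here the class card's estimate of 74.0 kcal/mol for the barrier in electronic energy above the minimum at the reactant end of the path at ωB97M-V/def2-TZVP//B3LYP-D3(BJ)/def2-SVP in the gas phase, made without this reaction, came out 4.6 kcal/mol too low. How good is such an estimate across the set? The same test, run through the set, yields a mean absolute error of 8.5 kcal/mol for the card's own estimate of the barrier in electronic energy (the median of the other members), each member left out in turn.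

The same approach works for geometry. For the bond to hydrogen that forms, the set spans a 10th-percentile C7-H3 length of 1.32 Å at the transition states of the class and a 90th-percentile C7-H3 length of 1.51 Å. For the two breaking bonds it has a 90th-percentile C7-C5 length of 2.56 Å and a median N3-H3 length of 1.27 Å. Applied to our case, the class card's estimate of 1.44 Å for C7-H3 at the transition state, made without this reaction, came out 0.01 Å too short. Likewise, the class card's estimate of 2.46 Å for C7-C5 at the transition state, made without this reaction, came out 0.06 Å too short, and the class card's estimate of 1.27 Å for N3-H3 at the transition state, made without this reaction, came out 0.01 Å too long. The optimised saddle point itself has 1.45 Å for C7-H3 and 2.52 Å for C7-C5 and 1.26 Å for N3-H3 at the transition state.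

How far has each breaking bond come at that point? For that we need one more convention: the bond orders are of Wiberg's kind, in the IAO basis, at B3LYP-D3(BJ)/def2-SVP. By that measure, C7-C5 is further along than N3-H3 at the transition state, and this is a central transition state.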